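Question: which bonds does the step `O=[C:2]=[C:7](Cl)Cl.COC(OC)[CH:3]=[O:9]>>COC(OC)[C@@H:3]1[C:7](Cl)(Cl)[C:2](=O)[O:9]1` make and which does it reduce, and what sits at its reacting atoms? Two chlorine atoms sit on C7 of the ketene `O=[C:2]=[C:7](Cl)Cl`, and a carbon bearing two methoxy groups sits next to C3 of the aldehyde `COC([CH:3]=[O:9])OC`. The step drawn here, read from left to right, is a [2+2] cycloaddition of a ketene with a carbonyl compound to a beta-lactone. In the aldehyde, C3 carries one hydrogen and is doubly bonded to O9, an oxygen with no other partner. In the ketene, C2 lies between C7 and its own oxygen, with a double bond to each. The product `COC(OC)[C@H:3]1[O:9][C:2](=O)[C:7]1(Cl)Cl` has a four-membered ring of three carbons and one oxygen. C7-C3 forms and C2-O9 forms, the two new bonds of the product side. No bond between labelled atoms breaks: C7-C2 drops to a single bond, and C3-O9 drops to a single bond. On the product side, C2 is the carbonyl carbon of the lactone, bonded to O9 and to its doubly bonded oxygen. C3 is a new stereocentre, drawn with one configuration. The comparison is of electronic energies in the gas phase; each reaction energy is taken between the separate, relaxed molecules of the two sides; one set of geometries, optimised at B3LYP-D3(BJ)/def2-SVP, serves both levels. This step's reaction energy reads -41.8 kcal/mol at M06-2X/def2-TZVP and -44.2 kcal/mol at ωB97M-V/def2-TZVP: the reaction energy shifts by -2.4 kcal/mol. Over 383 counted steps of this class, the same change of level shifts the reaction energy by -1.7 kcal/mol in the median, by -2.2 kcal/mol to -1.2 kcal/mol in eight of ten; this step, one of those counted, lies under that span. With a further step of this class in hand, its reaction energy at M06-2X/def2-TZVP less 1.7 kcal/mol stands for the one at ωB97M-V/def2-TZVP, allowing 0.5 kcal/mol (how far the span above reaches from its median); such a margin covers the move from one level to the other and says nothing of the error left at the second. Applied to this step, the rule turns -41.8 kcal/mol into -43.5 kcal/mol (less 1.7 kcal/mol); the value computed at ωB97M-V/def2-TZVP is -44.2 kcal/mol, 0.7 kcal/mol away, outside the margin.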